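On seeing the two structures, the forecaster thought of a cycloaddition in which a three-atom unit closes onto one double bond of a ring. The drawn molecules allow that much to be read directly. Partner A is `CC[C:4]#[N+:6][O-:3]`, which bears O3, C4 and N6, and partner B is `O=C1[CH:7]=[CH:2]C(=O)C(Br)=C1`, which bears C2 and C7. In partner A the atoms C4, N6 and O3 stand in a row, with an ethyl group on C4, a formal positive charge on N6 and a formal negative charge on O3. In partner B the atoms C2 and C7 make up the ring double bond that bears only hydrogen, while the bromine sits on the other ring double bond, and two carbonyl groups lie between them. In the product `CC[C:4]1=[N:6][O:3][C@H:7]2C(=O)C=C(Br)C(=O)[C@@H:2]12` the new bonds C4-C2 and O3-C7 have closed a second ring onto the ring of partner B.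

The forecaster reasoned that the carbonyl groups and the bromine would pull electron density out of the reacting double bond. It reasoned that the leading interaction should therefore run from the filled orbital of the three-atom partner to the empty orbital of the ring partner. The forecaster mistook the carbon end of the three-atom unit for its nucleophilic end, which in a nitrile oxide is the oxygen, and so expected the carbon-carbon contact to be the shorter of the two at the saddle point, and the oxygen contact to be the longer one. The forecaster argued that the new ring would cost nothing to close and that the reaction should release much free energy, so the saddle point was expected to come early, with both new contacts still long. For the barrier, the forecaster pictured an electronic climb of moderate size, and it reasoned that the price of bringing two free molecules into one assembly would come on top of that climb.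

The geometry of the saddle point comes first. The reacting atoms form a ring of five atoms there, and the vibrational analysis returns a single imaginary frequency of 392i cm-1. For the carbon-carbon contact the optimised structure has C4-C2 measuring 2.14 Å at the transition state; the forecast of 2.15 Å for C4-C2 was 0.01 Å too long, which counts as a hit. The oxygen contact appears as O3-C7 measuring 2.20 Å. Regarding this second distance, the forecast of 2.42 Å for O3-C7 was 0.22 Å too long. For scale, the finished ring has C4-C2 measuring 1.53 Å at the product end of the path and O3-C7 measuring 1.46 Å.

How far have the bonds come at that point? A convention is needed before an answer: the charges are IAO charges and the bond orders are of Wiberg's kind, in the IAO basis, at B3LYP-D3(BJ)/def2-SVP. On that footing, C4-C2 has made 35% of its change in bond order at the transition state, and O3-C7 has made 29% of its change in bond order. The average is stated as follows: the two forming bonds have made 32% of their change in bond order on average. The same analysis assigns a synchronicity of 0.91 at the transition state, and along the path the bonds change in one stage. As to where the saddle point lies on the path, the blind forecast that the transition state would be early holds: this is an early transition state.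

The orbital energies and the charge flow can be stated next. Between the two possible pairings of frontier orbitals, the gap from the HOMO of partner A to the LUMO of partner B at B3LYP-D3(BJ)/def2-SVP, 2.9 eV, is smaller than the gap from the HOMO of partner B to the LUMO of partner A at B3LYP-D3(BJ)/def2-SVP, 8.3 eV. In the charge analysis, partner A has given up 0.10 e of charge at the transition state.

The energies remain. Their convention is this: what follows is free energy (low modes after Grimme, 1 atm) at ωB97M-V/def2-TZVP on geometries from B3LYP-D3(BJ)/def2-SVP in the gas phase wherever nothing else is named, with each barrier counted from the separated molecules. A decomposition of the electronic climb is available, in which the 20.5 kcal/mol of electronic energy to distort partner A, the 5.5 kcal/mol of electronic energy to distort partner B and the electronic interaction energy of -24.7 kcal/mol between them add up to the barrier of 1.3 kcal/mol in electronic energy above the separated molecules at B3LYP-D3(BJ)/def2-SVP in the gas phase. Across the whole step the calculation finds a -23.8 kcal/mol reaction energy in free energy (low modes after Grimme, 1 atm) between the separate, relaxed molecules of the two sides at ωB97M-V/def2-TZVP//B3LYP-D3(BJ)/def2-SVP in the gas phase. The climb to the saddle point comes out as a barrier of 21.3 kcal/mol in free energy (low modes after Grimme, 1 atm) above the separated molecules at ωB97M-V/def2-TZVP//B3LYP-D3(BJ)/def2-SVP in the gas phase. The blind forecast of 22.0 kcal/mol for the barrier in free energy (low modes after Grimme, 1 atm) above the separated molecules at ωB97M-V/def2-TZVP//B3LYP-D3(BJ)/def2-SVP in the gas phase was 0.7 kcal/mol too high, which counts as a hit.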